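`C[c:2]1[n:5][n:10][cH:7][n:4][n:9]1.CS(=O)(=O)[C:1](C)=[CH2:11]>>CS(=O)(=O)[C@:1]1(C)[C@:2]2(C)[N:5]=[N:10][C@@H:7]([N:4]=[N:9]2)[CH2:11]1`

`C[c:2]1[n:5][n:10][cH:7][n:4][n:9]1.C[C:1](C)=[CH2:11]>>C[C@:2]12[N:5]=[N:10][C@H:7]([N:4]=[N:9]1)[CH2:11][C:1]2(C)C`

Each of the two reactions drawn here, read from left to right, is a Diels-Alder reaction of an azine with an alkene or allene.

Same in the methylsulfonyl member and the methyl member: the azine partner and the atoms that react. The azine is a six-membered ring of four nitrogens and two carbons. Going round it: C2, N5, N10, C7, N4, N9. C2 carries a methyl group and C7 a hydrogen. The alkene partner in each member has the double bond C1-C11, with C11 a methylene end and C1 carrying one methyl group. Two bonds form: C2-C1 and C7-C11. No bond breaks as drawn. C1-C11 drops to a single bond. In the ring, N5-N10 and N9-N4 each rise to a double bond, while C2-N5, C2-N9, N4-C7 and N10-C7 each drop to a single bond. The changed group is the other substituent on C1: a methylsulfonyl group, attached through sulfur, in the methylsulfonyl member, and a further methyl group in the methyl member. It sits directly on an atom that gains a bond. Each product is a bicycle with bridgeheads C2 and C7, linked by three two-atom bridges: N5 and N10, N9 and N4, C1 and C11.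

Every barrier below is computed at B3LYP-D3(BJ)/def2-SVP in the gas phase; the two barriers have the same kind of zero: the separated molecules; which barrier is the lower is said only for gaps over 1.0 kcal/mol; the geometries come from B3LYP-D3(BJ)/def2-SVP for both kinds of energy, the harmonic frequencies from the same level; 298.15 K and 1 atm, ideal gas, are the conditions of the free energies; two freely moving molecules have become one body at the saddle point, which trades translation and rotation for vibration, and the free energy counts this trade where the electronic energy does not.

In electronic energy, the methylsulfonyl member has a barrier of 11.0 kcal/mol and the methyl member one of 10.6 kcal/mol; with 0.4 kcal/mol between the two, the barriers are too close to call.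

In free energy the calculation gives 28.5 kcal/mol for the methylsulfonyl member and 26.5 kcal/mol for the methyl member; between the two lies a gap of 2.0 kcal/mol, the methyl member being the lower.

The barriers move by +17.5 kcal/mol for the methylsulfonyl member and by +15.9 kcal/mol for the methyl member between electronic energy and free energy; the gap between the two, counted as the methyl member's barrier less the methylsulfonyl member's, changes from -0.4 kcal/mol to -2.0 kcal/mol, by 1.6 kcal/mol.

Over 319 counted pairs, made of 277 reactions of this class, the same change of the kind of energy moves a barrier by 15.9 kcal/mol in the median and a pair's gap by 0.6 kcal/mol, sizes without sign; eight of ten gaps move by 1.1 kcal/mol or less; of the 193 pairs whose gap is called in electronic energy, the order in free energy is the same in 157, the reverse in none and too close to call in 36; the class's count takes in this pair too.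

When a further pair of the class is taken up, take the gap in electronic energy as the estimate of the gap in free energy, usually to within 1.1 kcal/mol; against a gap's 0.6 kcal/mol, a barrier's own median move is 15.9 kcal/mol: twice as much or more; how true the harmonic treatment is lies outside these numbers.

Here the gap moves by 1.6 kcal/mol, which is beyond the allowance of 1.1 kcal/mol; too close to call in electronic energy, the pair's order is called in free energy: the methyl member has the lower barrier.

How often such an estimate holds was counted on some computed cases of the class; for further cases it may hold less often.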